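Let me read the step as drawn: `C[N:5]([O:3]N)[CH:6](C)[CH:8]=O>>C/[N:5]=[CH:6]/C.N[O:3][CH:8]=O`.

To the forecaster, this looked like a rearrangement through four centers. The forecaster pictured an acyl group moving from carbon to oxygen. It reasoned that the lone pair on N5 should push electron density into C6 as C8 departed. It argued that O3 should attack the aldehyde carbon C8 readily. The forecaster judged that a weak nitrogen-oxygen bond and a carbon-carbon bond would be traded for a strong carbon-oxygen bond and a carbon-nitrogen double bond. All of that should help, in the forecaster's view. On the other side, a four-membered cyclic transition state should be hard to reach. The carbon-carbon bond being broken was thought to be a normal single bond. It guessed a figure for the barrier from both sides of that account. The forecaster reasoned that breaking and forming would be coupled. It judged that the energy balance would be favourable and not overwhelming. The forecaster concluded that the transition state would be central. It expected C6-C8 to be stretched at that point. It expected C8-O3 to be still long there.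

Now I read the structures myself. I start at C6. It carries a hydrogen, a methyl group, N5 and the formyl carbon C8. N5 carries a methyl group and O3. O3 carries a terminal amino group. I follow the chain: C8, C6, N5, O3. That is four atoms in a row, and a bond from O3 back to C8 closes a ring of four. Two bonds break: C6-C8 and N5-O3. One bond forms: C8-O3. C6-N5 rises to a double bond. The products are two molecules. One is `C/C=N/C`, with both methyl groups still on it. The other is `N[O:3][CH:8]=O`, where C8 sits on O3 and O3 still holds the amino group. I commit to that bookkeeping and move on.

I go to the geometry now, bond by bond. I take the old carbon-carbon bond and nothing else for the moment. The optimised structure has a C6-C8 distance of 1.53 Å at the reactant end of the path. At the saddle point I find a C6-C8 distance of 1.75 Å at the transition state. The forecast of 2.15 Å for C6-C8 is 0.40 Å longer than the calculated value.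

On to the new bond. The path passes through a C8-O3 distance of 1.71 Å, and it ends with a C8-O3 distance of 1.33 Å at the product end of the path. I go back one step for the verdict on the saddle point alone. The blind forecast of 1.95 Å for C8-O3 at the transition state is 0.24 Å longer than the calculated value.

The bond to nitrogen is my third. Here I read an N5-O3 distance of 1.44 Å at the reactant end of the path and an N5-O3 distance of 2.00 Å at the transition state.

Now the energies. Barriers are counted from the minimum at the reactant end of the path; unless something else is named they are given in electronic energy, in the gas phase, at M06-2X/def2-TZVP//B3LYP-D3(BJ)/def2-SVP. For the whole step I get a reaction energy in electronic energy between the minima at the two ends of the path at M06-2X/def2-TZVP//B3LYP-D3(BJ)/def2-SVP in the gas phase that comes to -37.7 kcal/mol. The climb to the saddle point comes out as a 52.8 kcal/mol barrier in electronic energy above the minimum at the reactant end of the path at M06-2X/def2-TZVP//B3LYP-D3(BJ)/def2-SVP in the gas phase. The blind forecast of 36.0 kcal/mol for the barrier in electronic energy above the minimum at the reactant end of the path at M06-2X/def2-TZVP//B3LYP-D3(BJ)/def2-SVP in the gas phase lies 16.8 kcal/mol under the calculated value.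

Next I look at the bonding at the saddle point. By bond order is meant the Wiberg bond order in the IAO basis, by charge the IAO charge, at B3LYP-D3(BJ)/def2-SVP. I read a C8-O3 bond order of 0.57 at the transition state, a C6-C8 bond order of 0.62 and an N5-O3 bond order of 0.36. The fourth bond on my list shows a C6-N5 bond order of 1.23. The bond order of N5-O3 at the transition state, 0.36, is smaller than that of C6-C8, 0.62. C8-O3 has made 50% of its change in bond order at the transition state. C6-C8 has made 35% of its change in bond order. N5-O3 has made 62% of its change in bond order. N5-O3 is further along than C6-C8 at the transition state. On average the three forming and breaking bonds stand at 49% of their change in bond order at the transition state. The structure carries a synchronicity of 0.86 at the transition state.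

Where does that leave the saddle point on the path? The blind forecast that the transition state would be central holds: the saddle point is central.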